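What could the forecaster see before any calculation? It had the two structures, the product, the bonds that change, the level, the medium and the question. It had no number of the calculation: no length, no bond order, no energy. So everything here begins from the drawings.

As drawn, from left to right, this step is a 1,3-dipolar cycloaddition of a nitrone to an alkyne.

Partner A is `C=CC[N+:3](=[CH2:8])[O-:9]`, which bears N3, C8 and O9, and partner B is `[CH:5]#[C:4]c1cccnc1`, which bears C4 and C5. Partner A carries an allyl group on N3. N3 has a formal plus charge, a double bond to the methylene carbon C8 and a single bond to O9, which has a formal minus charge. Partner B is a terminal alkyne: C5 bears hydrogen and C4 bears the pyridine ring. In the drawn product C8-C5 and O9-C4 are new bonds, C8-N3 is a single bond and C5-C4 is a double bond. At the transition state the reacting atoms N3, C8, C5, C4 and O9 form a ring of five atoms.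

What can be judged from that alone? Three things: how long the new bonds are at the saddle point, where on the path that point lies, and how high the barrier is.

The forecaster reasoned that the pyridine ring would draw electrons out of the alkyne. It reasoned that C5 should then carry the larger coefficient of the lowest empty orbital and that the carbon C8 should attack there, mistaking C8 for the nucleophilic end, which in a nitrone is the oxygen. The forecaster expected O9 to close onto C4 behind that attack, with the conjugation at C4 letting the oxygen lag. It guessed one length for C8-C5 and a noticeably longer one for O9-C4.

The forecaster judged that both distances would stay long against the final bonds. It expected the charge separation in partner A to be only partly quenched, and it concluded that the transition state would be early.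

The forecaster thought that the lost linearity of the alkyne would make the addition somewhat slow. It reasoned that the free terminal carbon and the pyridine ring should offset part of that, and it guessed one figure for the barrier above the complex.

Each of these now has to be set against the calculation. Is there an intermediate to reckon with at all? The path runs in one stage, and the saddle point has a single imaginary frequency of 404i cm-1. What motion does that mode carry? C8-C5 makes up 72% of the stretching of the two forming bonds in the imaginary mode, and O9-C4 makes up 28% of the stretching of the two forming bonds in the imaginary mode.

Which lengths does the optimised saddle point have for the new bonds? On the carbon side it has a C8-C5 distance of 2.14 Å at the transition state; the forecast of 2.15 Å for C8-C5 is 0.01 Å longer than the calculated value and counts as a hit. The oxygen side needs its own look. There the structure has an O9-C4 distance of 2.24 Å. The forecast of 2.40 Å for O9-C4 is 0.16 Å longer than the calculated value. And what do the finished bonds measure? Beside those values stand a C8-C5 distance of 1.51 Å at the product end of the path and an O9-C4 distance of 1.37 Å.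

What has to be known next is how far the bonds have come. By bond order is meant the Wiberg bond order in the IAO basis, by charge the IAO charge, at B3LYP-D3(BJ)/def2-SVP. The saddle point carries C8-C5 with a bond order of 0.37 at the transition state and O9-C4 with a bond order of 0.25. Alongside stand C8-N3 with a bond order of 1.38, C5-C4 with a bond order of 2.45 and N3-O9 with a bond order of 1.26. Taken bond by bond, C8-C5 has covered 36% of the way to its product bond order, and O9-C4 has covered 24% of the way to its product bond order. Over the pair, the two forming bonds have made 30% of their change in bond order on average, and the structure has a synchronicity of 0.80 at the transition state. The blind forecast that the transition state would be early holds: the saddle point is early.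

The energies come last, and they need a convention. What follows is free energy (harmonic, 1 atm) at ωB97M-V/def2-TZVP on geometries from B3LYP-D3(BJ)/def2-SVP in the gas phase wherever nothing else is named, with each barrier counted from the complex of the two partners. How is the cost of reaching the saddle point shared out between the partners? The electronic distortion energy of partner B at B3LYP-D3(BJ)/def2-SVP in the gas phase, 9.5 kcal/mol, is smaller than that of partner A, 12.3 kcal/mol. In the balance, the 12.3 kcal/mol of electronic energy to distort partner A, the 9.5 kcal/mol of electronic energy to distort partner B and the electronic interaction energy of -15.7 kcal/mol between them add up to the barrier of 6.1 kcal/mol in electronic energy above the separated molecules at B3LYP-D3(BJ)/def2-SVP in the gas phase.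

What does the whole step deliver, from one end of the path to the other? The step comes to a reaction energy of -39.7 kcal/mol in free energy (harmonic, 1 atm) between the minima at the two ends of the path at ωB97M-V/def2-TZVP//B3LYP-D3(BJ)/def2-SVP in the gas phase.

That leaves the climb from the complex of the two partners. The calculation gives a barrier of 20.2 kcal/mol in free energy (harmonic, 1 atm) above the complex of the two partners at ωB97M-V/def2-TZVP//B3LYP-D3(BJ)/def2-SVP in the gas phase; the blind forecast of 22.0 kcal/mol for the barrier in free energy (harmonic, 1 atm) above the complex of the two partners at ωB97M-V/def2-TZVP//B3LYP-D3(BJ)/def2-SVP in the gas phase lies 1.8 kcal/mol over the calculated value and counts as a hit.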